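Let us start with what stands on the reacting atoms. In `COC(=O)[C:8](C#N)=[N+:4]=[N-:7]` the carbon C8 carries a methyl ester group and a cyano group and is joined to N4, which is joined to the terminal N7. In `O=[N+]([O-])[CH:5]=[CH2:9]` the carbon C5 bears the nitro group and C9 is a plain methylene end. The ring compound `COC(=O)[C@@:8]1(C#N)[N:4]=[N:7][CH2:9][C@@H:5]1[N+](=O)[O-]` tells us what must happen: C8-C5 forms, N7-C9 forms, and C5-C9 and C8-N4 each drop to a single bond. The reacting atoms make a ring of five atoms at the transition state, with the ester carbonyl group s-cis to the reacting C8-N4 double bond.

Before we look at any number, we retell what a forecaster made of these drawings. The forecaster reasoned that both partners pull electron density toward themselves, so that the pairing would be electronically mismatched. It expected the groups on the neighbouring atoms C8 and C5 to get in each other's way at the transition state. It thought that a polar contact between the nitro oxygens and the cationic nitrogen might give a little back. The barrier should then lie above that of a well-matched cycloaddition. For the reaction energy, the forecaster argued that trading two pi bonds for two sigma bonds should release a good deal of energy. It expected the lost conjugation at C8 and the packed ring to take some of that away.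

Now we need a convention: the level is ωB97M-V/def2-TZVP//B3LYP-D3(BJ)/def2-SVP in the gas phase and the energies are given in electronic energy, unless something else is named; a barrier is counted from the separated molecules. For the saddle point we write on the board a 20.6 kcal/mol barrier in electronic energy above the separated molecules at ωB97M-V/def2-TZVP//B3LYP-D3(BJ)/def2-SVP in the gas phase. On the height of the climb, the blind forecast of 20.0 kcal/mol for the barrier in electronic energy above the separated molecules at ωB97M-V/def2-TZVP//B3LYP-D3(BJ)/def2-SVP in the gas phase was 0.6 kcal/mol too low, which counts as a hit. The blind forecast of -29.0 kcal/mol for the reaction energy in electronic energy between the separate, relaxed molecules of the two sides at ωB97M-V/def2-TZVP//B3LYP-D3(BJ)/def2-SVP in the gas phase was 3.9 kcal/mol too low.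

What else can be called the barrier of this same saddle point? We walk through the kinds of energy. To begin, going from electronic energy to electronic energy with zero-point energy at B3LYP-D3(BJ)/def2-SVP in the gas phase raises the barrier, counted from the separated molecules, by 1.1 kcal/mol. Next, going from electronic energy to enthalpy at B3LYP-D3(BJ)/def2-SVP in the gas phase moves the barrier, counted from the separated molecules, by 0.5 kcal/mol, which counts as about the same. Then comes the free energy, where going from electronic energy to free energy (harmonic, 1 atm) at B3LYP-D3(BJ)/def2-SVP in the gas phase raises the barrier, counted from the separated molecules, by 14.0 kcal/mol. With the other treatment of the low modes, going from electronic energy to free energy (low modes after Grimme, 1 atm) at B3LYP-D3(BJ)/def2-SVP in the gas phase raises the barrier, counted from the separated molecules, by 14.9 kcal/mol. The standard state fixes the concentration or pressure at which every species is counted, a molar concentration being the usual choice for dissolved species. With that choice we have a 33.6 kcal/mol barrier in free energy (low modes after Grimme, 1 M) above the separated molecules at ωB97M-V/def2-TZVP//B3LYP-D3(BJ)/def2-SVP in the gas phase.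

Last, we keep the geometries and change the level: on the geometries optimised at B3LYP-D3(BJ)/def2-SVP, the saddle point's and those of the minima on both sides, the barrier in electronic energy above the separated molecules in the gas phase comes to 15.8 kcal/mol at B3LYP-D3(BJ)/def2-SVP, 14.0 kcal/mol at B3LYP-D3(BJ)/6-31G(d), 19.3 kcal/mol at B3LYP-D3(BJ)/def2-TZVP and 20.6 kcal/mol at ωB97M-V/def2-TZVP. Against the geometry's own level, in electronic energy in the gas phase, the change from B3LYP-D3(BJ)/def2-SVP to B3LYP-D3(BJ)/6-31G(d)//B3LYP-D3(BJ)/def2-SVP lowers the barrier, counted from the separated molecules, by 1.8 kcal/mol. With the other basis, in electronic energy in the gas phase, the change from B3LYP-D3(BJ)/def2-SVP to B3LYP-D3(BJ)/def2-TZVP//B3LYP-D3(BJ)/def2-SVP raises the barrier, counted from the separated molecules, by 3.5 kcal/mol.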